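`Fc1ccccc1/[CH:7]=[CH:6]\[O:5][CH2:1][C:4]#[CH:3]`

The structures as drawn put an ortho-fluorinated aryl ring on C7 and an oxygen, O5, on its neighbour C6: `Fc1ccccc1/[CH:7]=[CH:6]\[O:5][CH2:1][C:4]#[CH:3]>>Fc1ccccc1[C@H:7]([CH:3]=[C:4]=[CH2:1])[CH:6]=[O:5]`. On the far side of O5 stands the methylene carbon C1, which is joined to C4, and C4 is tied by a triple bond to the terminal carbon C3. The chain C7, C6, O5, C1, C4, C3 holds six atoms, so the new bond C7-C3 joins its two ends. O5-C1 breaks. In the drawn product, C7 bears the aryl ring, C3 and the aldehyde carbon C6. C6-O5 rises to a double bond, C7-C6 drops to a single bond, C3-C4 drops from a triple to a double bond, and C1-C4 rises to a double bond. As drawn, from left to right, this step is a propargyl Claisen-type [3,3]-sigmatropic rearrangement to an allene.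

From these structures the forecaster reasoned that the alkyne terminus C3 would be a poor partner for bond formation. It expected the forming allene to add to the cost as well, and it thought both features would raise the barrier. The forecaster argued that a strong carbonyl double bond would replace a weak ether single bond. It concluded that the step should release much energy. That release should pull the transition state toward the reactant side, so the transition state should be early. The forecaster expected O5-C1 to change ahead of C7-C3, with the carbon-oxygen bond stretched further at the saddle than the new carbon-carbon bond had formed. It pictured a single stage with no intermediate, both changes passing across one transition state.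

Throughout what follows, the charges are IAO charges and the bond orders are of Wiberg's kind, in the IAO basis. In this discussion, energies are given in electronic energy at B3LYP-D3(BJ)/def2-SVP in the gas phase, unless something else is named, and a barrier is counted from the minimum at the reactant end of the path. The bonds to follow are C7-C3 and O5-C1: 1% into the stretch of the path in which the bonds change, the electronic energy at B3LYP-D3(BJ)/def2-SVP in the gas phase stands at 15.1 kcal/mol above the minimum at the reactant end of the path; C7-C3 is 2.69 Å long (bond order 0.03), O5-C1 is 1.48 Å long (0.87).

Where does the transition state lie? The transition state comes at 37% of the stretch of the path in which the bonds change. The blind forecast that the transition state would be early holds: judged by how far the bond changes have come, the transition state is early.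

How high is that saddle? The calculation gives a 32.3 kcal/mol barrier in electronic energy above the minimum at the reactant end of the path at ωB97M-V/def2-TZVP//B3LYP-D3(BJ)/def2-SVP in the gas phase. The path itself shows a 26.9 kcal/mol barrier in electronic energy above the minimum at the reactant end of the path at B3LYP-D3(BJ)/def2-SVP in the gas phase. The blind forecast of 32.0 kcal/mol for the barrier in electronic energy above the minimum at the reactant end of the path at B3LYP-D3(BJ)/def2-SVP in the gas phase came out 5.1 kcal/mol too high.

In which sequence do O5-C1 and C7-C3 change? The blind forecast that O5-C1 would change before C7-C3 along the path holds: along the path O5-C1 changes before C7-C3. O5-C1 reaches half of its change at 35% of the stretch of the path in which the bonds change, and C7-C3 reaches half of its change at 56% of that stretch. The blind forecast that the path would run in one stage holds: along the path the bonds change in one stage.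

Attention returns to C7-C3 and O5-C1: 96% into the stretch of the path in which the bonds change, the electronic energy at B3LYP-D3(BJ)/def2-SVP in the gas phase stands at 3.2 kcal/mol below the minimum at the reactant end of the path; C7-C3 is 1.60 Å long (bond order 0.89), O5-C1 is 2.45 Å long (0.03). At 96% of that stretch the path is not yet at its end: the energy there lies 15.7 kcal/mol above the minimum at the product end of the path. The step carries a -18.9 kcal/mol reaction energy in electronic energy between the minima at the two ends of the path at B3LYP-D3(BJ)/def2-SVP in the gas phase.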